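Let us begin, all of you, at the reactant end of the path, with every bond as it is drawn on the left of this reaction: `C[C:3]([CH3:7])=[CH:1][N-:8][N+:2]#[C:5]c1cccc([N+](=O)[O-])c1>>C[C:3](=[CH2:7])/[CH:1]=[N:8]\[N:2]=[CH:5]\c1cccc([N+](=O)[O-])c1`. Take the left side atom by atom and keep your pencil on the labels. C3 carries two methyl groups, and C7 is the carbon of one of them, with H7 among its hydrogens. C3 is double-bonded to C1, and C1 bears one hydrogen and is joined to N8. N8 has the formal negative charge, N2 next to it has the formal positive charge, and N2 is triple-bonded to C5. C5 carries the benzene ring with its nitro group. The step drawn here, read from left to right, is a [1,6] shift of hydrogen from a methyl group, cis to the dipole on the far carbon of the vinyl group, to the nitrile carbon of an N-vinyl nitrile imine, giving an azine. This shift is one of two rival steps of this nitrile imine, and this calculation does not show it to beat the other, ring closure to a 4H-pyrazole.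

Now read across the arrow; for this you need the drawing and nothing else. H7 stands on C7 on the left and on C5 on the right, so H7-C7 breaks and H7-C5 forms. C7-C3 rises to a double bond. C3-C1 drops to a single bond. C1-N8 rises to a double bond. N2-C5 is drawn triple on the left and double on the right. The formal charges on N8 and N2 are gone on the right, and the ring with its nitro group looks the same on both sides. So H7 changes places from one end of the chain C7, C3, C1, N8, N2, C5 to the other.

Write this at the top of your notes: the setting, unless another is named: electronic energy, B3LYP-D3(BJ)/def2-SVP, the gas phase, with a barrier measured from the minimum at the reactant end of the path. Beside it write this: the charges are IAO charges and the bond orders are of Wiberg's kind, in the IAO basis. The path runs in one stage.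

Put your eye on H7 and its two neighbours, C7 and C5: at 1% of the stretch of the path in which the bonds change, the electronic energy at B3LYP-D3(BJ)/def2-SVP in the gas phase is 10.5 kcal/mol above the minimum at the reactant end of the path, with H7-C5 at 2.01 Å (bond order 0.05), H7-C7 at 1.11 Å (0.90). Where does the transition state lie? The transition state lies at 52% of the stretch of the path in which the bonds change. Which lengths does H7 have there? At 52% of the stretch of the path in which the bonds change, the electronic energy at B3LYP-D3(BJ)/def2-SVP in the gas phase is 21.3 kcal/mol above the minimum at the reactant end of the path, with H7-C5 at 1.39 Å (bond order 0.42), H7-C7 at 1.34 Å (0.50). How far have the two bonds to H7 gone there in bond order? At the transition state the two forming and breaking bonds stand, on average, at 46% of their change in bond order; under 40% counts as early and over 60% as late, so it is central; the per cent of the stretch measures something else, the place on the way. How high is the barrier? The calculation gives a 21.3 kcal/mol barrier at B3LYP-D3(BJ)/def2-SVP in the gas phase, in electronic energy, above the minimum at the reactant end of the path. Right beside it stands a 21.8 kcal/mol barrier at ωB97M-V/def2-TZVP//B3LYP-D3(BJ)/def2-SVP in the gas phase, in electronic energy, above the minimum at the reactant end of the path.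

Now go on along the path and take H7-C5 and H7-C7 again: at 99% of the stretch of the path in which the bonds change, the electronic energy at B3LYP-D3(BJ)/def2-SVP in the gas phase is 4.2 kcal/mol above the minimum at the reactant end of the path, with H7-C5 at 1.10 Å (bond order 0.87), H7-C7 at 2.00 Å (0.04). The path goes on beyond the point at 99% of that stretch: the energy there is still 28.6 kcal/mol above the minimum at the product end of the path. For the whole step, you have a -24.4 kcal/mol reaction energy at B3LYP-D3(BJ)/def2-SVP in the gas phase, in electronic energy, between the minima at the two ends of the path.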